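We begin with what the forecaster had in front of it when its first thought came, so we write the step on the board: `CC(=O)/[CH:6]=[N+:1](\C)[CH2-:2].NC(=O)[CH:8]=[CH2:7]>>CC(=O)[C@@H:6]1[N:1](C)[CH2:2][CH2:7][C@@H:8]1C(N)=O`. As drawn, from left to right, this step is a 1,3-dipolar cycloaddition of an azomethine ylide to an alkene. Partner A is `[CH2-:2]/[N+:1](C)=[CH:6]/C(C)=O`, which bears N1, C2 and C6, and partner B is `[CH2:7]=[CH:8]C(N)=O`, which bears C7 and C8. The forecaster's opening thought was that the two carbon ends of partner A would differ.

We can see what prompted it by reading the drawing slowly. Partner A has a methyl group on N1, two hydrogens on C2 and an acetyl group on C6. Partner B has its carbamoyl group on C8, and C7 is a bare methylene end. The product holds a five-membered ring with one nitrogen in it. To reach it, C2-C7 forms, C6-C8 forms, and C8-C7 and N1-C6 each drop to a single bond.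

The forecaster reasoned that the acetyl group would draw negative charge onto its oxygen. C6 should then be the less nucleophilic end, and C2 should be the reactive one. On partner B the forecaster argued that the carbamoyl group would pull electron density away from C7. C7 should then be the electrophilic site, and C8 should cope best with the negative charge that would arrive there. The forecaster concluded that C2 would reach for C7 with real bond formation, and that C6-C8 would stay open for longer.

Next comes the height of the climb. The forecaster assumed that the acetyl group would quiet partner A and that partner B would be only moderately activated. It judged that these two points should fix the barrier, and it guessed a figure. Finally the forecaster pictured long forming bonds and a geometry close to the separated partners, so it expected an early transition state. It guessed a length for C2-C7 and a clearly longer one for C6-C8.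

That is the forecast on the board, and now we turn to the calculation. We follow the path from one end to the other: the path has a single stage. We set our terms for energies here: unless something else is named, barriers are counted from the complex of the two partners and given in free energy (harmonic, 1 atm), in the gas phase, at ωB97M-V/def2-TZVP//B3LYP-D3(BJ)/def2-SVP. The transition state computed for this step is the endo one. How high is the climb? The calculation gives an 8.0 kcal/mol barrier at ωB97M-V/def2-TZVP//B3LYP-D3(BJ)/def2-SVP in the gas phase, in free energy (harmonic, 1 atm), above the complex of the two partners. The blind forecast of 14.0 kcal/mol for the barrier in free energy (harmonic, 1 atm) above the complex of the two partners at ωB97M-V/def2-TZVP//B3LYP-D3(BJ)/def2-SVP in the gas phase turned out 6.0 kcal/mol too high. The path as a whole closes with a -37.1 kcal/mol reaction energy at ωB97M-V/def2-TZVP//B3LYP-D3(BJ)/def2-SVP in the gas phase, in free energy (harmonic, 1 atm), between the minima at the two ends of the path.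

Let us take the climb apart into what each partner pays and what the pair gets back. The electronic distortion energy of partner B at B3LYP-D3(BJ)/def2-SVP in the gas phase, 5.1 kcal/mol, is smaller than that of partner A, 7.6 kcal/mol. The pair then has an electronic interaction energy of -20.8 kcal/mol between the two distorted partners at the transition state at B3LYP-D3(BJ)/def2-SVP in the gas phase.

Now the geometry, one contact at a time, and we take the contact between C2 and C7 here. The optimised structure has C2-C7 at 2.22 Å at the transition state. The forecast of 2.15 Å for C2-C7 turned out 0.07 Å too short, which counts as a hit. We move across to the other contact. In the calculation we find C6-C8 at 2.61 Å. The forecast of 2.45 Å for C6-C8 turned out 0.16 Å too short. For scale, the computed path finishes with C2-C7 at 1.55 Å at the product end of the path and C6-C8 at 1.60 Å.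

Let us leave the distances and look at the frontier orbitals of the two partners. Partner A has the HOMO of partner A at -5.2 eV at B3LYP-D3(BJ)/def2-SVP and the LUMO of partner A at -1.5 eV at B3LYP-D3(BJ)/def2-SVP. Partner B has the HOMO of partner B at -6.9 eV at B3LYP-D3(BJ)/def2-SVP and the LUMO of partner B at -1.0 eV at B3LYP-D3(BJ)/def2-SVP. Across the pair, the gap from the HOMO of partner B to the LUMO of partner A at B3LYP-D3(BJ)/def2-SVP, 5.4 eV, is larger than the gap from the HOMO of partner A to the LUMO of partner B at B3LYP-D3(BJ)/def2-SVP, 4.2 eV.

Does charge cross between them? For this, and for the bonds, we need a scale: charges are IAO charges and bond orders are Wiberg bond orders in the IAO basis, at B3LYP-D3(BJ)/def2-SVP. Partner A has given up 0.14 e of charge at the transition state, and partner B has taken up 0.14 e of charge at the transition state.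

Now, how far have the bonds come? The computed structure has a C2-C7 bond order of 0.35 at the transition state and a C6-C8 bond order of 0.18. The frame around them has a C8-C7 bond order of 1.58 and a C2-N1 bond order of 1.36. C2-C7 stands at 34% of its change in bond order, and C6-C8 stands at 18% of its change in bond order. The two forming bonds have made 26% of their change in bond order on average. The blind forecast that the transition state would be early holds: this is an early transition state.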